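How high is the barrier for `C=CC[N:8]=[N+:3]=[N-:6].C/[CH:4]=[CH:9]\[N+](=O)[O-]>>C=CC[N:8]1[N:3]=[N:6][C@@H:4](C)[C@H:9]1[N+](=O)[O-]`, and what does its transition state look like?

Start where the forecaster started, with the structures alone. The forecaster reasoned that the nitro group on C9 would pull electron density out of the alkene. It mistakenly took that to leave C9 electron-poor and the methyl-bearing C4 the richer end of the alkene, but in a nitroalkene the electron-poor end is the far carbon, here C4.

The step drawn here, read from left to right, is a 1,3-dipolar cycloaddition of an azide to an alkene.

Partner A is `C=CC[N:8]=[N+:3]=[N-:6]`, which bears N3, N6 and N8, and partner B is `C/[CH:4]=[CH:9]\[N+](=O)[O-]`, which bears C4 and C9.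

Read the drawing before going on. N8 carries the allyl chain, N3 is the central nitrogen and N6 is the terminal one. C9 carries the nitro group and C4 carries the methyl group. N8-C9 forms and N6-C4 forms, so a five-membered ring closes through N8, N3, N6, C4 and C9. C9-C4 drops to a single bond, and N8-N3 drops to a single bond as well. The formal charges on N3 and N6 are gone in the product, while the nitro group keeps its own. The terminal carbon-carbon double bond of the allyl chain stays as drawn.

Having mistaken C9 for the electron-poor end, the forecaster expected the lone pair of N8 to attack C9. It reasoned that N8-C9 would be the shorter forming bond at the saddle point, and it expected N6-C4 to stay longer. The forecaster pictured both forming bonds as still long at that point. The forecaster reasoned that two new sigma bonds would grow out of two pi systems in a strongly exothermic ring closure, and it inferred an early saddle point. The forecaster assumed that azides add slowly to unactivated alkenes. The nitro group should lower the barrier, but the azide should stay weakly polarized, so the forecaster guessed a barrier in enthalpy between those two pulls.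

Now to the calculation. The path runs in one stage, and its saddle point carries a single imaginary frequency of 397i cm-1. The reacting atoms there form a ring of five atoms.

The optimised structure has N8-C9 measuring 2.10 Å at the transition state. The forecast of 2.15 Å for N8-C9 was 0.05 Å too long, which counts as a hit. On the side of the terminal nitrogen, the saddle point shows N6-C4 measuring 2.04 Å. The forecast of 2.45 Å for N6-C4 was 0.41 Å too long. N6-C4 at the transition state, 2.04 Å, is shorter than N8-C9, 2.10 Å. For scale, the finished ring has N8-C9 measuring 1.42 Å at the product end of the path and N6-C4 measuring 1.48 Å.

The charges are IAO charges and the bond orders are of Wiberg's kind, in the IAO basis, at B3LYP-D3(BJ)/def2-SVP. The new bonds stand at a bond order of 0.34 for N8-C9 at the transition state and a bond order of 0.42 for N6-C4. Among the bonds already present, the structure has a bond order of 1.45 for N8-N3, a bond order of 2.04 for N3-N6 and a bond order of 1.43 for C9-C4.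

Now the stretching along the reaction path. N8-C9 makes up 42% of the stretching of the two forming bonds in the imaginary mode, and N6-C4 makes up 58% of the stretching of the two forming bonds in the imaginary mode.

How far have the new bonds come by this point? N8-C9 has covered 33% of the way to its product bond order at the transition state, and N6-C4 has covered 43% of the way to its product bond order. The two forming bonds have made 38% of their change in bond order on average. The blind forecast that the transition state would be early holds: the saddle point is early.

Now the energies. What follows is enthalpy at ωB97M-V/def2-TZVP on geometries from B3LYP-D3(BJ)/def2-SVP in the gas phase, with each barrier counted from the separated molecules, wherever nothing else is named. Between the two ends of the step lies a -33.2 kcal/mol reaction energy at ωB97M-V/def2-TZVP//B3LYP-D3(BJ)/def2-SVP in the gas phase, in enthalpy, between the separate, relaxed molecules of the two sides.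

Two costs and one gain make up the climb. The 24.4 kcal/mol of electronic energy to distort partner A, the 9.4 kcal/mol of electronic energy to distort partner B and the electronic interaction energy of -21.8 kcal/mol between them add up to the barrier of 12.0 kcal/mol in electronic energy above the separated molecules at B3LYP-D3(BJ)/def2-SVP in the gas phase. The electronic distortion energy of partner A at B3LYP-D3(BJ)/def2-SVP in the gas phase, 24.4 kcal/mol, is larger than that of partner B, 9.4 kcal/mol.

Next, the surroundings. The barrier, counted from the separated molecules, rises by 2.4 kcal/mol on the way from the gas phase into a conductor-like polarizable continuum model of acetonitrile, at B3LYP-D3(BJ)/def2-SVP, in electronic energy. The barrier, counted from the separated molecules, moves by 0.9 kcal/mol on the way from the gas phase into the SMD (solvation model based on density) continuum model of acetonitrile, at B3LYP-D3(BJ)/def2-SVP, in electronic energy: the two values count as about the same.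

Last comes the climb itself, method by method. On the geometries optimised at B3LYP-D3(BJ)/def2-SVP, the saddle point's and those of the minima on both sides, the barrier in enthalpy above the separated molecules in the gas phase comes to 12.5 kcal/mol at B3LYP-D3(BJ)/def2-SVP, 15.7 kcal/mol at M06-2X/6-31G(d), 17.0 kcal/mol at PBE0-D3(BJ)/def2-TZVP, 19.3 kcal/mol at ωB97X-D/6-311+G(d,p) and 20.0 kcal/mol at ωB97M-V/def2-TZVP. The blind forecast of 19.0 kcal/mol for the barrier in enthalpy above the separated molecules at ωB97M-V/def2-TZVP//B3LYP-D3(BJ)/def2-SVP in the gas phase was 1.0 kcal/mol too low, which counts as a hit.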